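A: The bonds to name in `N#C[C@@H:1]1[C:7](=O)[CH:4]=[C:5]1C(=O)C(F)(F)F>>N#C/[CH:1]=[C:5](\C(=O)C(F)(F)F)[CH:4]=[C:7]=O` are C7-C1, C7-C4, C5-C1 and C4-C5. C7-C1 breaks, and the four-membered ring of C1, C7, C4 and C5 opens. C7-C4 rises to a double bond. C5-C1 rises to a double bond. C4-C5 drops to a single bond. The open chain runs from C1 through C5 and C4 to C7.

B: Where do the substituents stand?

A: C1 bears the cyano group and a hydrogen, C5 bears the trifluoroacetyl group, and C7 is the ring's carbonyl carbon, which keeps its oxygen.

The step drawn here, read from left to right, is an electrocyclic ring opening of a cyclobutenone to a vinylketene.

B: Two things are open, then. How much energy does the opening cost, and how far does that number differ from one level of theory to another? Which level carries the geometries?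

A: The saddle point and the minima on both sides were optimised at B3LYP-D3(BJ)/def2-SVP, and the other two levels are single points on those geometries. What follows is electronic energy at B3LYP-D3(BJ)/def2-SVP in the gas phase wherever nothing else is named, with each barrier counted from the reactant at its lowest located minimum. For this ring opening, the calculation finds a barrier in electronic energy above the reactant at its lowest located minimum at B3LYP-D3(BJ)/def2-SVP in the gas phase that comes to 18.9 kcal/mol.

B: What do the two single points give?

A: The first of them yields a barrier in electronic energy above the reactant at its lowest located minimum at PBE0-D3(BJ)/def2-SVP//B3LYP-D3(BJ)/def2-SVP in the gas phase that comes to 21.9 kcal/mol. The second yields a barrier in electronic energy above the reactant at its lowest located minimum at ωB97X-D/6-311+G(d,p)//B3LYP-D3(BJ)/def2-SVP in the gas phase that comes to 24.3 kcal/mol.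

B: Now the two ends of the step. Does opening the ring release energy or take it up, and does the answer depend on the level?

A: The open chain and the ring stand apart by a reaction energy of -7.8 kcal/mol in electronic energy between the separate, relaxed molecules of the two sides at B3LYP-D3(BJ)/def2-SVP in the gas phase. The first single point brings a reaction energy of -3.2 kcal/mol in electronic energy between the separate, relaxed molecules of the two sides at PBE0-D3(BJ)/def2-SVP//B3LYP-D3(BJ)/def2-SVP in the gas phase. The second brings a reaction energy of -2.5 kcal/mol in electronic energy between the separate, relaxed molecules of the two sides at ωB97X-D/6-311+G(d,p)//B3LYP-D3(BJ)/def2-SVP in the gas phase.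

B: Back to the saddle point. What separates each single point from the level of the geometry, taking them in the same order?

A: Going from B3LYP-D3(BJ)/def2-SVP to PBE0-D3(BJ)/def2-SVP//B3LYP-D3(BJ)/def2-SVP, in electronic energy in the gas phase, raises the barrier, counted from the reactant at its lowest located minimum, by 2.9 kcal/mol.

B: And the second one?

A: Going from B3LYP-D3(BJ)/def2-SVP to ωB97X-D/6-311+G(d,p)//B3LYP-D3(BJ)/def2-SVP, in electronic energy in the gas phase, raises the barrier, counted from the reactant at its lowest located minimum, by 5.4 kcal/mol.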